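Student: How far does the barrier of this cycloaddition depend on the level at which its energy is evaluated?

Tutor: Let us start with the two molecules as drawn, `CC(=O)[C:5](C)=[N+:9]=[N-:3]` and `Br[C:1]#[CH:4]`. In the diazo compound, C5 carries a methyl group and an acetyl group, and it is doubly bonded to N9, which bears a formal positive charge. N9 is in turn doubly bonded to the terminal N3, which bears the formal negative charge. In the alkyne, C1 carries the bromine atom and C4 carries a hydrogen atom, with a triple bond between the two carbons.

Now look at the product, `CC(=O)[C@@:5]1(C)[N:9]=[N:3][C:1](Br)=[CH:4]1`. C5-C4 forms and N3-C1 forms, so the two ends of the diazo unit are each tied to one alkyne carbon, and the drawn product holds a ring of five atoms. C5-N9 drops to a single bond. What was the triple bond of the alkyne is drawn as a double bond in the product, with the bromine atom still on C1, next to N3. C5 keeps its methyl and acetyl groups and becomes a stereocentre with four different neighbours.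

At the saddle point the reacting atoms form a ring of five atoms, and the acetyl carbonyl group is s-trans to the C5-N9 bond. The saddle point and the minima on both sides were optimised at B3LYP-D3(BJ)/def2-SVP; each other level is a single point on those geometries.

Two questions are open. What does going from the level of the geometries to each other level do to the barrier? And how high is the barrier at each of them?

A convention comes before any energy: what follows is electronic energy at B3LYP-D3(BJ)/def2-SVP in the gas phase wherever nothing else is named, with each barrier counted from the separated molecules.

Take the dispersion term by itself to begin with: at B3LYP-D3(BJ)/def2-SVP, in electronic energy, the D3(BJ) dispersion term lowers the barrier, counted from the separated molecules, by 7.1 kcal/mol.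

Next, keep that level's name and exchange only the basis set: in electronic energy in the gas phase, the change from B3LYP-D3(BJ)/def2-SVP to B3LYP-D3(BJ)/def2-TZVP//B3LYP-D3(BJ)/def2-SVP raises the barrier, counted from the separated molecules, by 2.3 kcal/mol.

Two levels remain. In electronic energy in the gas phase, the change from B3LYP-D3(BJ)/def2-SVP to M06-2X/def2-TZVP//B3LYP-D3(BJ)/def2-SVP raises the barrier, counted from the separated molecules, by 5.1 kcal/mol. In electronic energy in the gas phase, the change from B3LYP-D3(BJ)/def2-SVP to ωB97X-D/def2-TZVP//B3LYP-D3(BJ)/def2-SVP raises the barrier, counted from the separated molecules, by 5.8 kcal/mol.

With the shifts in hand, how high is the barrier itself at each level? Here the calculation has its full answer: with the saddle point and the minima on both sides kept as optimised at B3LYP-D3(BJ)/def2-SVP, the barrier in electronic energy above the separated molecules in the gas phase comes to 12.7 kcal/mol at B3LYP-D3(BJ)/def2-SVP, 19.8 kcal/mol at B3LYP/def2-SVP, 15.0 kcal/mol at B3LYP-D3(BJ)/def2-TZVP, 17.7 kcal/mol at M06-2X/def2-TZVP and 18.4 kcal/mol at ωB97X-D/def2-TZVP.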